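B: How high is the climb in `C[C@@H:4]1[CH:6]=[C:5](C2CCCC2)[O:1]1>>C/[CH:4]=[CH:6]/[C:5](C1CCCC1)=[O:1]`?

A: Start with the drawn ring, which has four atoms. C4 carries the methyl group and C5 the cyclopentyl group. O1 bridges C4 and C5, while C5 and C6 share the double bond. The step drawn here, read from left to right, is a four-electron ring opening of a 2H-oxete.

B: Which bonds have to change on the way to the open chain?

A: O1-C4 breaks. O1-C5 rises to a double bond, C6-C4 rises to a double bond, and C5-C6 drops to a single bond.

B: How long is the breaking bond at the saddle point?

A: The path starts with O1-C4 at 1.48 Å at the reactant end of the path and then reaches O1-C4 at 1.97 Å at the transition state. For what comes next, bond orders are Wiberg bond orders in the IAO basis and charges are IAO charges, at B3LYP-D3(BJ)/def2-SVP.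

B: How far has that bond gone, and where do the other three stand?

A: O1-C4 has made 46% of its change in bond order at the transition state, with O1-C4 with a bond order of 0.52. The ring's other bonds are O1-C5 with a bond order of 1.34, C6-C4 with a bond order of 1.24 and C5-C6 with a bond order of 1.48.

B: Does either end of the breaking bond take up charge?

A: The oxygen end has a charge of -0.40 e on O1 at the reactant end of the path and then a charge of -0.46 e on O1 at the transition state. The carbon end has a charge of 0.13 e on C4 at the reactant end of the path and then a charge of 0.12 e on C4 at the transition state.

B: Where does that leave the transition state on the path, and does the change come in stages?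

A: This is a central transition state, and along the path the bonds change in one stage.

B: Now the climb itself.

A: The level is ωB97M-V/def2-TZVP//B3LYP-D3(BJ)/def2-SVP in the gas phase and the energies are given in electronic energy, unless something else is named; a barrier is counted from the reactant at its lowest located minimum. The calculation gives a barrier in electronic energy above the reactant at its lowest located minimum at ωB97M-V/def2-TZVP//B3LYP-D3(BJ)/def2-SVP in the gas phase that comes to 26.4 kcal/mol.

B: And with a continuum medium around the molecule?

A: Going from the gas phase to a conductor-like polarizable continuum model of acetonitrile at B3LYP-D3(BJ)/def2-SVP, in electronic energy, lowers the barrier, counted from the reactant at its lowest located minimum, by 1.8 kcal/mol.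

B: Where does the step end?

A: The step closes with a reaction energy in electronic energy between the separate, relaxed molecules of the two sides at ωB97M-V/def2-TZVP//B3LYP-D3(BJ)/def2-SVP in the gas phase that comes to -24.3 kcal/mol.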